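`C[C:5]1=[CH:2][C:4](=O)[C@H:7]1c1cccnc1`

One bond has to be broken, C4-C7, and three others have to change their order, C4-C2, C5-C7 and C2-C5, in `C[C:5]1=[CH:2][C:4](=O)[C@H:7]1c1cccnc1>>C/[C:5]([CH:2]=[C:4]=O)=[CH:7]\c1cccnc1`.

The step drawn here, read from left to right, is an electrocyclic ring opening of a cyclobutenone to a vinylketene.

What is the starting molecule? It is a ring of four carbons, running C5, C2, C4, C7 and closed by the bond from C7 back to C5. The ring's double bond joins C5 and C2. C4 is the carbonyl carbon, with its oxygen outside the ring. C7 is the one saturated ring atom, and it is a stereocentre.

What sits at these atoms? C5 bears a methyl group. C2 bears one hydrogen. C7 bears one hydrogen and a pyridine ring, attached at the position meta to the ring nitrogen. C4 bears no hydrogen, only its oxygen and its two ring neighbours.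

Which bond opens the ring? C4-C7 breaks. That bond joins the carbonyl carbon to the carbon with the pyridine ring, and its loss leaves an open chain of the four former ring carbons. The pyridine ring and the methyl group stay on the atoms that bore them.

What is new in the product? C4-C2 rises to a double bond, so C4 now bears two double bonds, one to oxygen and one to C2: this is the ketene end of the chain. C5-C7 rises to a double bond, with the methyl group and the pyridine ring on the same side of it as drawn, and the stereocentre at C7 is gone. C2-C5 drops to a single bond, and it links the ketene end to this new alkene.

Counted from the minimum at the reactant end of the path; in this class one molecule passes through the saddle point; all at B3LYP-D3(BJ)/def2-SVP in the gas phase, the geometries and harmonic frequencies too. The energy that vibrations keep at absolute zero, the zero-point energy, differs between starting point and saddle point: that difference is added. This reaction's barrier: 20.6 kcal/mol in electronic energy, 19.0 kcal/mol with zero-point energy; the correction is -1.6 kcal/mol. Four in five of 96 counted reactions of the class show a correction from -1.8 kcal/mol to -1.4 kcal/mol, median -1.6 kcal/mol. A margin of 0.2 kcal/mol around the electronic barrier less 1.6 kcal/mol took in at least four in five of these reactions: keep it for a further reaction. For this reaction the median correction gives 19.0 kcal/mol, the computed barrier 19.0 kcal/mol: a gap of 0.0 kcal/mol, inside the margin.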